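`[CH2:5]=[S+:1][O-:6].C[C:2](C)=[CH:8]c1cccnc1`

The bonds C5-C8, O6-C2, C5-S1 and C8-C2 are the ones to watch in the reaction as drawn, `[CH2:5]=[S+:1][O-:6].C[C:2](C)=[CH:8]c1cccnc1>>C[C:2]1(C)[O:6][S:1][CH2:5][C@@H:8]1c1cccnc1`. As drawn, from left to right, this step is a 1,3-dipolar cycloaddition of a sulfine (a thiocarbonyl oxide) to an alkene. The left side holds two molecules. The sulfine is a chain of three atoms: the methylene carbon C5 is doubly bonded to S1, and S1 is singly bonded to O6, with a formal positive charge on S1 and a formal negative charge on O6. The alkene has its double bond between C2 and C8. C2 carries two methyl groups, while C8 carries one hydrogen and a pyridine ring, attached through the ring carbon meta to the ring nitrogen. The right side holds one neutral molecule. The new bond C5-C8 joins the methylene end of the sulfine to the alkene carbon bearing the pyridine ring, and the new bond O6-C2 joins the oxygen end of the sulfine to the alkene carbon bearing the methyl groups. C5-S1 drops to a single bond, and C8-C2 drops to a single bond. The five atoms C2, O6, S1, C5 and C8 make up the ring of the product, in which sulfur and oxygen are neighbours and neither bears a formal charge. C8 is a stereocentre in the product, drawn with one defined configuration. Each reaction energy is the difference between the separate, relaxed molecules of the two sides: what the product side has, less what the reactant side has; the geometries, the harmonic frequencies and the energies all come from one level, B3LYP-D3(BJ)/def2-SVP in the gas phase; the class is one in which two molecules become one. In electronic energy the reaction energy is -46.4 kcal/mol, with zero-point energy -41.6 kcal/mol: this step's correction comes to +4.8 kcal/mol. The correction is a change in zero-point energy, the energy that every vibration keeps even at absolute zero: where two molecules join, part of their translation and rotation turns into new vibrations, which add to the product side's zero-point energy. Leaving the class aside and counting all 22,029 computed steps in which two molecules become one, none larger than 28 non-hydrogen atoms, the correction has a median of +4.5 kcal/mol, and four in five lie between +3.4 kcal/mol and +5.6 kcal/mol; for a step whose class is not counted, that gives: electronic reaction energy plus 4.5 kcal/mol, margin 1.1 kcal/mol. That margin comes from the classes counted, most of them cycloadditions, and holds less often outside them. Narrowed to this class (512 counted steps) the median correction is +4.7 kcal/mol and four in five fall between +4.3 kcal/mol and +5.1 kcal/mol; the step told here stands inside that range. The reaction energy with zero-point energy of a further step of this class is estimated by its electronic reaction energy plus 4.7 kcal/mol, the margin being 0.4 kcal/mol (how far that range reaches from its median); such a margin covers the correction alone and says nothing of how accurate either reaction energy is. For this step the count of molecules alone leads to -41.9 kcal/mol, the calculation to -41.6 kcal/mol: a gap of 0.3 kcal/mol, inside the count's margin of 1.1 kcal/mol. Worked with the class's median, -46.4 kcal/mol plus 4.7 kcal/mol comes to -41.7 kcal/mol, 0.1 kcal/mol from the computed -41.6 kcal/mol, inside the class's margin of 0.4 kcal/mol; of the two the class's rule lands nearer. The def2-SVP basis is too small for the bonds of oxidised sulfur. B3LYP-D3(BJ)/def2-SVP puts this step's electronic reaction energy too low: on the same geometries ωB97M-V/def2-TZVP gives -38.5 kcal/mol.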